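In `Cl[C:3]1=[CH:2]C[CH:1]=[CH:5]1.c1ccc([C:8](c2ccccc2)=[S:6])cc1>>Cl[C:3]1=[CH:5][C@H:1]2C[C@@H:2]1[C:8](c1ccccc1)(c1ccccc1)[S:6]2`, two bonds have to be made: C2-C8 and C1-S6.

The step drawn here, read from left to right, is a hetero-Diels-Alder reaction of a diene with a thiocarbonyl compound.

What has to be broken? No bond is lost entirely. C2-C3, C5-C1 and C8-S6 each drop to a single bond, and C3-C5 rises to a double bond.

Which molecules enter? The one on the left is a five-membered carbon ring with one chlorine atom and one methylene group. The diene runs over C2, C3, C5 and C1, with the chlorine on C3 and the methylene group linking the two ends, C1 and C2. The partner is thiobenzophenone, in which C8 carries two phenyl groups and S6 is the sulfur atom of the thiocarbonyl group.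

What sits at the reacting atoms? C1 and C2 each carry one hydrogen atom. The chlorine-bearing C3 is bonded to C2, so C8 bonds to the carbon beside the chlorine-bearing one, and S6 bonds to the carbon beside C5, which bears a hydrogen atom.

What comes out on the right? The product is a single bicyclic molecule: a six-membered ring holding the sulfur atom and one carbon-carbon double bond, spanned by the methylene group. C1 and C2 are the two bridgehead atoms, each drawn with a defined configuration.

In this class two molecules become one; energies, geometries and harmonic frequencies alike come from B3LYP-D3(BJ)/def2-SVP, gas phase; both reaction energies are differences between the separate, relaxed molecules of the two sides, product side less reactant side; 298.15 K, every species an ideal gas at 1 atm; the entropy term means minus the temperature times the entropy of the product side less that of the reactant side, so lost entropy shows as a plus.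

This step's reaction energy: -21.0 kcal/mol in electronic energy, -3.2 kcal/mol in free energy; the correction is +17.8 kcal/mol.

The entropy term alone comes to +15.0 kcal/mol: the product is one molecule where two moved and turned freely, and that motion is now vibration; beside the entropy term stands +2.8 kcal/mol of zero-point energy and thermal enthalpy.

Over all 30,148 computed steps in which two molecules become one, whatever their class, none larger than 28 non-hydrogen atoms, the corrections centre on a median of +18.1 kcal/mol, with four in five between +16.0 kcal/mol and +19.8 kcal/mol; where no class is known, the rule by the count of molecules serves: add 18.1 kcal/mol to the electronic reaction energy and keep a margin of 2.1 kcal/mol. That count is mostly of cycloadditions, though, and a whole class of any kind can lie outside its margin, often at about 15 kcal/mol.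

Taken by itself, this class has 160 counted steps with a median correction of +17.9 kcal/mol, and +16.9 kcal/mol to +18.9 kcal/mol holds four in five; the step told here stands inside that range.

To estimate the reaction energy in free energy of a further step of this class, add 17.9 kcal/mol to its electronic reaction energy and allow a margin of 1.0 kcal/mol, and at least four in five of the counted corrections lie that near the median; such a margin covers the correction alone and says nothing of how accurate either reaction energy is.

Here the rule by the count of molecules yields -2.9 kcal/mol and the calculation -3.2 kcal/mol: a gap of 0.3 kcal/mol, inside that rule's margin of 2.1 kcal/mol.

With the class known, -21.0 kcal/mol plus 17.9 kcal/mol comes to -3.1 kcal/mol, which leaves 0.1 kcal/mol to the computed -3.2 kcal/mol, inside the class's margin of 1.0 kcal/mol; here the class's rule comes nearer.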